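`C[Si](C)(C)/[C:4](=[CH:9]/[CH:6]=[N:8]/C)[CH3:1]>>C[Si](C)(C)[C:4](/[CH:9]=[CH:6]\[NH:8]C)=[CH2:1]`

`C/[N:8]=[CH:6]/[CH:9]=[C:4](/c1cccc([N+](=O)[O-])c1)[CH3:1]>>C[NH:8]/[CH:6]=[CH:9]\[C:4](c1cccc([N+](=O)[O-])c1)=[CH2:1]`

Each of the two reactions drawn here, read from left to right, is a [1,5] sigmatropic shift of hydrogen from a methyl group, cis to the imine carbon and facing the lone pair of nitrogen, to the nitrogen of a 1-azadiene, giving a dienamine.

The trimethylsilyl member and the 3-nitrophenyl member differ at one position: the group on C4. In the trimethylsilyl member, C4 carries a silicon atom bearing three methyl groups. In the 3-nitrophenyl member, C4 carries a carbon of a benzene ring, with a nitro group on the ring carbon meta to that attachment. The remainder of the two reactants is identical. Each contains a conjugated chain in which N8, bearing a methyl group, is double-bonded to C6, C6 is joined to C9, and C9 is double-bonded to C4. C4 also bears C1, the methyl carbon that holds H1.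

In both reactions H1-C1 breaks and H1-N8 forms, in the same step. C1-C4 rises to a double bond, as does C9-C6. C4-C9 drops to a single bond, as does C6-N8.

The changed group is bonded directly to C4. This atom keeps its three neighbours: C1, C9 and the group. C4 stands next to C1, the carbon that gives up H1, and three bonds along the chain from N8, the atom that receives it. Each product is a dienamine with a terminal methylene at C1 and with H1 and a methyl group on N8. C4 and N8 are drawn cis across the C9-C6 double bond, and C4 retains the group of its member.

A barrier means, for both members, the height above the reactant at its lowest located minimum; a gap is called only where it is larger than 1.0 kcal/mol; the numbers compared are electronic energies in the gas phase; one set of geometries, from B3LYP-D3(BJ)/def2-SVP, serves both levels. At M06-2X/def2-TZVP, the trimethylsilyl member has a barrier of 29.1 kcal/mol and the 3-nitrophenyl member one of 26.9 kcal/mol, a gap of 2.2 kcal/mol with the 3-nitrophenyl member as the lower. At ωB97M-V/def2-TZVP the calculation gives 29.7 kcal/mol for the trimethylsilyl member and 27.4 kcal/mol for the 3-nitrophenyl member; the 3-nitrophenyl member's is the lower by 2.3 kcal/mol. The change from M06-2X/def2-TZVP to ωB97M-V/def2-TZVP moves the trimethylsilyl member's barrier by +0.6 kcal/mol and the 3-nitrophenyl member's by +0.5 kcal/mol; the gap between the two, counted as the 3-nitrophenyl member's barrier less the trimethylsilyl member's, changes from -2.2 kcal/mol to -2.3 kcal/mol, by 0.1 kcal/mol. Taking the counted pairs of the class together, 163 pairs of 135 reactions, the median size of a barrier's move is 0.5 kcal/mol, that of a gap's move 0.2 kcal/mol; 0.5 kcal/mol or less is the move of eight gaps in ten; taken over the 95 pairs whose gap is called at M06-2X/def2-TZVP: the same order at ωB97M-V/def2-TZVP in 90, the other order in none, too close to call in 5; the class's count takes in this pair too. As for a further pair of this class, the gap at ωB97M-V/def2-TZVP is estimated as the gap at M06-2X/def2-TZVP, plus or minus 0.5 kcal/mol in eight cases of ten; the barriers themselves move at least twice as far: 0.5 kcal/mol in the median against 0.2 kcal/mol; these numbers are on the change of level alone, not on how true either level is. For this pair the gap's move is 0.1 kcal/mol: within the 0.5 kcal/mol that covers eight cases of ten; the order of the two holds, with the 3-nitrophenyl member the lower at M06-2X/def2-TZVP as at ωB97M-V/def2-TZVP.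

How often such an estimate holds was counted on some computed cases of the class; for further cases it may hold less often.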